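Methyl groups sit on two of the reacting atoms of the nitrone in `C/[CH:9]=[N+:5](/C)[O-:3].C1COC([C:4]#[CH:6])O1>>C[C@@H:9]1[N:5](C)[O:3][CH:6]=[C:4]1C1OCCO1`: one on C9, which also bears a hydrogen, and one on N5. In the alkyne, C6 is the terminal carbon and bears a hydrogen, and C4 bears a dioxolane ring, a five-membered ring with two oxygen atoms, joined to C4 through the carbon between those oxygens. As drawn, from left to right, this step is a 1,3-dipolar cycloaddition of a nitrone to an alkyne. The nitrone brings the chain of C9, N5 and O3: C9-N5 is a double bond, N5 holds the formal positive charge, and O3, bonded to N5 alone, holds the formal negative charge. The alkyne brings C4 and C6, joined by a triple bond. C9 bonds to C4 in the new bond C9-C4, and O3 bonds to C6 in the new bond O3-C6. C9-N5 drops to a single bond, and C4-C6 becomes a double bond. The product holds a new five-membered ring, drawn with no formal charges, in which O3 links N5 to C6 and C9 links N5 to C4; C9 is now a stereocentre. Both barriers are electronic energies in the gas phase, counted from the complex of the two partners, on geometries from B3LYP-D3(BJ)/def2-SVP. Between B3LYP-D3(BJ)/def2-SVP and B3LYP-D3(BJ)/def2-TZVP this step's barrier moves by +2.6 kcal/mol: from 15.6 kcal/mol to 18.2 kcal/mol. The moves of 55 steps computed alike in its class have the median +1.9 kcal/mol; eight of ten moves range from +1.3 kcal/mol to +2.7 kcal/mol: this step lies inside that span. For a next step of this class computed alike, add the class's median to its barrier at B3LYP-D3(BJ)/def2-SVP and allow 0.8 kcal/mol either way for the barrier at B3LYP-D3(BJ)/def2-TZVP: in eight of ten cases or more a counted step stayed within the allowance. This step's own barriers, 15.6 kcal/mol at B3LYP-D3(BJ)/def2-SVP and 18.2 kcal/mol at B3LYP-D3(BJ)/def2-TZVP, differ by 2.6 kcal/mol; after the median is added the sum, 17.5 kcal/mol, stands 0.7 kcal/mol away, within the allowance. The 55 steps counted do not include this step.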